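The first thing the forecaster thought about was the shape of the starting material, a bridged cage with two azo bridges and one carbon-carbon double bond. The step in question is `C[C:4]1=[CH:7][C@@:10]2(C3CCCC3)[N:6]=[N:1][C@@H:9]1[N:3]=[N:2]2>>C[c:4]1[cH:9][n:1][n:6][c:10](C2CCCC2)[cH:7]1.[N:2]#[N:3]`. The step drawn here, read from left to right, is a retro-Diels-Alder loss of dinitrogen from the bicyclic adduct of an azine and an alkyne.

On the drawing, the six-membered ring runs through C4, C7, C10, N6, N1 and C9. It holds the double bond C4-C7 and the azo unit N6-N1, with a methyl group on C4, a cyclopentyl group on C10 and a hydrogen on C9. Across that ring runs the other azo bridge: N3 sits on C9 and N2 sits on C10. Two bonds break, C9-N3 and N2-C10. Atoms N2 and N3 leave as `N#N`, and the ring stays behind as `Cc1cnnc(C2CCCC2)c1`.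

The forecaster reasoned that this cage should be eager to open. It reasoned that the ring left behind would be far more stable than the cage, and that the departing nitrogen would end up in a very strong triple bond. The forecaster thought the carbon-nitrogen single bonds next to an azo unit would be weak. The forecaster concluded that the step should give off a great deal of energy. From that it expected a low barrier, and it expected a transition state reached early. Both carbon-nitrogen bonds should be only partly stretched at that point, with the leaving unit still close to the ring carbons. The forecaster expected N2-C10 to stretch a little further than C9-N3 because the substituted carbon C10 would bear developing positive character better than C9.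

Now the structures from the calculation. The optimised cage has a C9-N3 distance of 1.52 Å at the reactant end of the path and an N2-C10 distance of 1.53 Å. The saddle point on the way to the products has a single imaginary frequency of 408i cm-1. There the calculation has a C9-N3 distance of 1.68 Å at the transition state. The forecast of 1.84 Å for C9-N3 is 0.16 Å longer than the calculated value. On the C10 side, the optimised saddle point has an N2-C10 distance of 1.69 Å. The forecast of 1.90 Å for N2-C10 is 0.21 Å longer than the calculated value. Both bonds take part in the motion across the saddle point: of the stretching of the two breaking bonds in the imaginary mode, C9-N3 makes up 54%.

A further way to read this structure goes through the electrons. Charges are IAO charges and bond orders are Wiberg bond orders in the IAO basis, at B3LYP-D3(BJ)/def2-SVP. The breaking pair shows C9-N3 with a bond order of 0.72 at the transition state and N2-C10 with a bond order of 0.69. Elsewhere the saddle point has N3-N2 with a bond order of 2.20, N6-N1 with a bond order of 1.81 and C4-C7 with a bond order of 1.71. On average the two breaking bonds stand at 22% of their change in bond order, with a synchronicity of 0.98 at the transition state. The blind forecast that the transition state would be early holds: this is an early transition state. The path runs in one stage, and along the path N2-C10 and C9-N3 change together.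

That leaves the energy of the step. Unless something else is named, an energy here is an electronic energy with zero-point energy at ωB97M-V/def2-TZVP on geometries from B3LYP-D3(BJ)/def2-SVP in the gas phase and a barrier is counted from the minimum at the reactant end of the path. Across the whole step the calculation has a reaction energy that comes to -64.6 kcal/mol in electronic energy with zero-point energy between the minima at the two ends of the path at ωB97M-V/def2-TZVP//B3LYP-D3(BJ)/def2-SVP in the gas phase. The surroundings come next. At B3LYP-D3(BJ)/def2-SVP, in electronic energy, the SMD (solvation model based on density) continuum model of acetonitrile in place of the gas phase moves the barrier, counted from the reactant at its lowest located minimum, by 0.4 kcal/mol: the two values count as about the same. At B3LYP-D3(BJ)/def2-SVP, in electronic energy, the SMD (solvation model based on density) continuum model of toluene in place of the gas phase moves the barrier, counted from the reactant at its lowest located minimum, by 0.3 kcal/mol: the two values count as about the same. The remaining question is the height of the climb itself. On the geometries optimised at B3LYP-D3(BJ)/def2-SVP, the saddle point's and those of the minima on both sides, the barrier in electronic energy with zero-point energy above the minimum at the reactant end of the path in the gas phase comes to 0.4 kcal/mol at B3LYP-D3(BJ)/def2-SVP, 0.0 kcal/mol at B3LYP-D3(BJ)/def2-TZVP, 1.1 kcal/mol at M06-2X/def2-TZVP, 1.6 kcal/mol at ωB97X-D/6-311+G(d,p) and 1.4 kcal/mol at ωB97M-V/def2-TZVP. The blind forecast of 7.0 kcal/mol for the barrier in electronic energy with zero-point energy above the minimum at the reactant end of the path at ωB97M-V/def2-TZVP//B3LYP-D3(BJ)/def2-SVP in the gas phase lies 5.6 kcal/mol over the calculated value.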